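The nitrone `C1CC1[N+:3](=[CH2:2])[O-:1]` carries a cyclopropyl group on N3 and two hydrogens on C2, with a formal positive charge on N3 and a formal negative charge on O1. The nitrile `CN(C)C(=O)[C:8]#[N:9]` carries a dimethylamide group on C8, attached through its carbonyl carbon, and N9 is the terminal atom of the cyano group, with no substituent. The whole step is drawn as `C1CC1[N+:3](=[CH2:2])[O-:1].CN(C)C(=O)[C:8]#[N:9]>>CN(C)C(=O)[C:8]1=[N:9][CH2:2][N:3](C2CC2)[O:1]1`. As drawn, from left to right, this step is a 1,3-dipolar cycloaddition of a nitrone to a nitrile.

Three atoms of the nitrone take part, the chain O1, N3 and C2, and two atoms of the nitrile, C8 and N9. The methylene end of the nitrone, C2, is joined to the nitrogen of the nitrile, and the bond C2-N9 forms. The oxygen end, O1, is joined to the carbon of the nitrile, the atom that bears the dimethylamide group, and the bond O1-C8 forms. Two bonds form in this step and none breaks. C2-N3 drops to a single bond, and N9-C8 drops from a triple to a double bond. N3-O1 is drawn as a single bond on both sides. Neither the three-membered ring on N3 nor the dimethylamide group on C8 has a bond that changes in this step. The product `CN(C)C(=O)[C:8]1=[N:9][CH2:2][N:3](C2CC2)[O:1]1` holds a new five-membered ring, closed through O1, N3, C2, N9 and C8. In it the formal charges on N3 and O1 are gone, C8 bears the dimethylamide group and a double bond to N9, and C2 is a methylene carbon between N3 and N9.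

Barriers from the separated molecules, in electronic energy, in the gas phase, on geometries optimised at B3LYP-D3(BJ)/def2-SVP. -1.5 kcal/mol: by so much this step's barrier moves from M06-2X/def2-TZVP, 11.8 kcal/mol, to ωB97M-V/def2-TZVP, 10.3 kcal/mol. That move has a median of -1.3 kcal/mol in its class (36 steps computed alike) and runs from -1.6 kcal/mol to -0.9 kcal/mol in eight of ten: this step lies inside that span. Add the class's median to a barrier at M06-2X/def2-TZVP: in eight of ten or more of these steps the sum lay within 0.4 kcal/mol of the barrier at ωB97M-V/def2-TZVP; on a next step of the class allow for as much. On this step itself 11.8 kcal/mol with the median added gives 10.5 kcal/mol, 0.2 kcal/mol from the 10.3 kcal/mol at ωB97M-V/def2-TZVP: within that allowance; taken as it is, the barrier at M06-2X/def2-TZVP misses that at ωB97M-V/def2-TZVP by 1.5 kcal/mol; this step is one of the 36 steps counted.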